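`Br[C:5]#[N+:6][O-:1].CCN(C)[C:8]#[N:2]`

The bonds change in a ring of five atoms, O1, N6, C5, N2 and C8, in the reaction `Br[C:5]#[N+:6][O-:1].CCN(C)[C:8]#[N:2]>>CCN(C)[c:8]1[o:1][n:6][c:5](Br)[n:2]1`. The first molecule is bromonitrile oxide: C5 bears the bromine and is triple-bonded to N6, N6 carries a formal positive charge, and O1, bonded to N6, carries a formal negative charge. The second molecule is ethylmethylcyanamide: its cyano group is C8 triple-bonded to N2, and C8 stands on an amine nitrogen that bears one ethyl group and one methyl group. N2 has no substituent, and N6 is the only neighbour of O1. Two bonds form: C5-N2 joins the bromine-bearing carbon to the cyano nitrogen, and O1-C8 joins the oxygen to the cyano carbon that bears the amine nitrogen. In the same step, C5-N6 drops to a double bond, N2-C8 drops to a double bond, and the formal charges on N6 and O1 are gone. The product holds a new five-membered ring, in which N2 now bears C5 and C8, and O1 now bears N6 and C8. This reaction's class has a card (a summary in numbers, counted over reactions of one class), which rests on 33 reactions of our own computing; each is, as drawn, a 1,3-dipolar cycloaddition of a nitrile oxide to a nitrile; all of them pair a nitrile oxide with a nitrile whose cyano group stands on a saturated carbon or an aromatic ring, a cyanoformate ester, a carbamoyl cyanide, a sulfonyl cyanide, or an N,N-disubstituted cyanamide; each holds 8 to 11 non-hydrogen atoms in all. Energies are electronic energies at ωB97M-V/def2-TZVP//B3LYP-D3(BJ)/def2-SVP in the gas phase; a barrier counts from the separated molecules. From 8.6 kcal/mol to 14.1 kcal/mol run the middle eight tenths of the card's barriers; the median of all is 10.7 kcal/mol. The card checks itself: one member is left out and estimated by the median of the rest, and so each in turn; the mean miss is 1.8 kcal/mol, and 61% of the members are met within two kcal/mol. Estimated from the other members alone, this reaction's barrier is 10.8 kcal/mol. 10.7 kcal/mol is the barrier from this reaction's own calculation. That lies inside the span of the card's middle eight tenths. By 0.1 kcal/mol the estimate is too high: a miss smaller than the card's mean error, 1.8 kcal/mol. At the saddle point, the card has C5-N2 between 1.97 Å and 2.09 Å in eight of ten reactions and estimates 2.03 Å; calculated: 2.04 Å; the card has O1-C8 between 2.19 Å and 2.51 Å in eight of ten reactions and estimates 2.27 Å; calculated: 2.45 Å.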